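I take the step as drawn: `N1([C@@H](C[C@H](C)C1)C(=O)N[c:8]1[n+]([O-])cc(F)[cH:1][cH:7]1)C([C@@H](CN(O)C=O)CC1CCCC1)=O.[CH3:2]>>[CH3:2][C@@H:7]1[C:8]([N+]([O-])=CC(F)=[CH:1]1)NC(=O)[C@@H]1C[C@H](C)CN1C(=O)[C@@H](CN(O)C=O)CC1CCCC1`.

The forecaster thought of an early carbon-carbon bond formation, paid for mainly by the ring giving up part of its aromatic character. The forecaster reasoned that addition at C7 would place the unpaired electron on C8 and spread it over the other ring carbons. It reasoned that the amide nitrogen on C8 could donate its lone pair, and, mistakenly, that the N-oxide oxygen could share spin density; the N-oxide is meta to C7, so the unpaired electron does not spread directly onto it. On the forecaster's reasoning, that help should lower the electronic barrier somewhat. The forecaster judged that the fluorine would have a small inductive effect. It assumed that polar effects would count for little with a small methyl radical. Turning two species into one should add an entropy penalty on top of the electronic barrier. New low-frequency motions should offset part of that penalty, and zero-point energy should rise slightly. The forecaster reasoned that these terms on top of the electronic barrier would give the free energy barrier. An early transition state should leave the forming C7-C2 bond long.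

Now I read the structures for myself. What happens here is an addition of a small carbon radical to a carbon of a six-membered aromatic ring. The ring has six members, and C7 carries a hydrogen next to C8. One bond forms as drawn, C7-C2. In the product C7 carries the methyl group, and C8-C7 and C7-C1 are drawn as single bonds.

I want the height of the climb next, and I fix the terms before I commit to it. For all that comes, barriers count from the separate molecules, as gas-phase free energy (298 K, 1 atm, low modes treated after Grimme). OrbMol v2 (a neural network potential) produced both geometries and energies.

I go straight to the height. The calculation arrives at a barrier that comes to 16.7 kcal/mol. The blind guess of 15.5 kcal/mol for the barrier ended up 1.2 kcal/mol too low. I note the balance of the two sides too, with a -6.1 kcal/mol reaction energy between the isolated, relaxed molecules of the two sides. A single starting conformer underlies the barrier.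

I turn to the ring bonds at C7. The reactant has a C8-C7 separation of 1.39 Å at the start of the path and C7-C1 measuring 1.38 Å at the start of the path. The saddle point shows C8-C7 measuring 1.41 Å in the transition structure and C7-C1 measuring 1.41 Å at the saddle point. The product has C8-C7 of length 1.50 Å at the end of the path and C7-C1 measuring 1.50 Å at the product end of the path.

That leaves the new bond. The product holds C7-C2 measuring 1.55 Å in the path's last minimum. The optimised saddle point shows C7-C2 measuring 2.19 Å in the transition state. The guess of 2.30 Å for C7-C2 lay 0.11 Å too long. The potential imitates ωB97M-V with def2-TZVPD. To match DFT on similar steps, the energy of the separated reactants was raised by four tenths of a kcal/mol.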